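How high is the barrier to turning the difluorophenyl ring about its bond to the five-membered ring in this molecule? The drawing comes first: `[cH:11]1[c:7](-[c:8]2[cH:5]c(CN3CCN(C)CC3)[c:6](C)[n:2]2-[c:10]2[cH:3]cc(F)cc2)[c:4](cc(F)c1)[F:9]`. The moving part is C7-C8, which joins C7 of the difluorophenyl ring to C8 of the five-membered ring. That ring carries a fluorophenyl ring on N2 and a methyl group on C6, and a methylene links its remaining substituted carbon to a methylpiperazine arm. What happens here is a biaryl-type turn through the plane. Around C7-C8, C4 bears a fluorine, C11 bears a hydrogen, N2 bears an aryl ring and C5 bears a hydrogen. The origin of both energies and geometries is the neural network potential OrbMol v2.

The forecaster studied the drawing and reasoned that a flat arrangement of the rings would set up crowded contacts on both sides of the moving bond. F9 would point at H5 on C5, and this contact seemed mild, for the five-membered ring splays its substituents outward and the polarized H5 might even attract the fluorine weakly. The forecaster took the other side as the serious one, with H11 pushed toward N2 and its fluorophenyl ring, which was thought to stay almost perpendicular and to present its ipso carbon C10 to H11. Even so, that ring could tilt and the angles at C8 and C7 could open, which kept this contact from being severe. The start was pictured as clearly twisted, a balance between lost conjugation of the electron-rich pyrrole with the electron-poor difluorophenyl ring and the crowding near N2. Placing the fluorine on the less hindered side was judged the cheaper of the possible flat passages. Conjugation regained in the flat form was thought to offset part of the strain, leaving a modest barrier, while the piperazine arm and the methyl group were given almost no influence beyond slight buttressing of the perpendicular ring.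

The calculation now takes over. Values are gas-phase electronic energy, measured from the starting form, unless noted. The opening question receives its answer in a barrier of 3.8 kcal/mol in electronic energy. A single starting conformer lies behind the barrier. The guess for the barrier in electronic energy, 4.5 kcal/mol, turned out 0.7 kcal/mol too high. Beside it stands 4.6 kcal/mol as the free energy of activation at 298 K (low modes after Grimme). The end lies at 0.0 kcal/mol in electronic energy against the start, which counts as level. The free energy of the step at 298 K comes to 0.0 kcal/mol.

The geometry follows. The angle between the two ring planes is about 45° at the start, 1° at the saddle point and about 45° at the end. The guess for the twist at the start, 47°, lay about 2° too wide. At the transition state C4 faces C5 and C11 faces N2. The torsion angle C4-C7-C8-N2 is -179° in the transition state. Where C4 passes C5, the nearest approach is F9···H5 at 2.15 Å. Where C11 passes N2, H11···C10 closes to 2.28 Å at the saddle point. N2-C10 turns as well on the way. The potential approximates ωB97M-V in def2-TZVPD. C7-C8 runs from 1.47 Å at the start to 1.48 Å in the transition structure and to 1.47 Å at the end. A second flat form, C4 beside N2, was left out.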